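`O=C(C(F)(F)F)[C@:9]1(C(F)(F)F)[CH2:5][C:7](=O)[O:3]1>>O=[C:7]=[CH2:5].O=C(C(F)(F)F)[C:9](C(F)(F)F)=[O:3]`

`O=[C:7]1[CH2:5][C@@:9](c2ccoc2)(C(F)(F)F)[O:3]1>>O=[C:7]=[CH2:5].FC(F)(F)[C:9](c1ccoc1)=[O:3]`

The two reactions shown share their class: either one, taken from left to right as drawn, is a [2+2] cycloreversion of a beta-lactone to a ketene and a carbonyl compound.

The single change between the two structures is the group on C9: the trifluoroacetyl member has a trifluoroacetyl group there, the 3-furyl member a 3-furyl group. On the left-hand side of each reaction stands one molecule, a four-membered lactone ring made of O3, C7, C5 and C9, with C7 as the ring's carbonyl carbon, C5 as its methylene and C9 as the ring carbon that bears a trifluoromethyl group and the changed group. On the right-hand side stand two molecules: ketene, which holds C5, C7 and the carbonyl oxygen of C7, and a ketone, which holds C9 and O3. In both reactions C5-C9 breaks and O3-C7 breaks, and the ring is gone. C5-C7 rises to a double bond, and C9-O3 rises to a double bond. The changed group stands directly on C9, an atom whose bonds change, on both sides: on the left on the ring carbon, on the right on the carbonyl carbon of the ketone. In the trifluoroacetyl member the atom joined to C9 is the group's own carbonyl carbon, and the ketone on the right-hand side has two carbonyl groups on adjacent carbons. In the 3-furyl member the atom joined to C9 is a carbon of a five-membered furan ring, one that has no bond to the ring oxygen.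

Reactants and products keep the structures optimised at B3LYP-D3(BJ)/def2-SVP, at whichever level their energy is computed; neither the kind of energy nor the medium changes: each number is an electronic reaction energy in the gas phase; reaction energies are ranked with their signs, the more negative being the lower, and not ranked at 1.0 kcal/mol or less apart; a reaction energy is, for both members, the difference between the separate, relaxed molecules of the two sides, left-hand side subtracted from right-hand side.

At B3LYP-D3(BJ)/def2-SVP, 37.5 kcal/mol is computed as the reaction energy of the trifluoroacetyl member, 29.3 kcal/mol as that of the 3-furyl member; the difference comes to 8.2 kcal/mol, and the lower value belongs to the 3-furyl member.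

The trifluoroacetyl member's reaction energy at ωB97M-V/def2-TZVP amounts to 37.3 kcal/mol, the 3-furyl member's to 30.5 kcal/mol, so that the 3-furyl member lies 6.8 kcal/mol lower.

On paper, the 3-furyl member's reaction forwards and the trifluoroacetyl member's backwards add up to an exchange, whose energy is the 3-furyl member's reaction energy less the trifluoroacetyl member's.

Putting ωB97M-V/def2-TZVP in place of B3LYP-D3(BJ)/def2-SVP shifts the trifluoroacetyl member's reaction energy by -0.2 kcal/mol and the 3-furyl member's by +1.2 kcal/mol; that takes the difference from -8.2 kcal/mol to -6.8 kcal/mol: a change of 1.4 kcal/mol.

Within the class (170 counted pairs from 138 reactions), by size, reaction energies shift by 1.0 kcal/mol in the median and differences change by 0.8 kcal/mol; eight in ten differences change by no more than 1.4 kcal/mol; a lower member is named at B3LYP-D3(BJ)/def2-SVP in 136 pairs; at ωB97M-V/def2-TZVP that member stays lower in 126, gives way in none, and the call is too close in 10; this pair was itself counted.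

On a further pair from this class, no correction is applied: the difference at B3LYP-D3(BJ)/def2-SVP is taken over at ωB97M-V/def2-TZVP, and eight times out of ten that misses by 1.4 kcal/mol or less; in 126 of the 136 ranked pairs the lower member stays the same; the 0.8 kcal/mol of a difference compares with 1.0 kcal/mol for a reaction energy on its own: larger, though not double; whether either level is right in itself, these counts do not say.

Carried over unchanged, this pair's difference would be off by 1.4 kcal/mol, within the 1.4 kcal/mol allowed; at B3LYP-D3(BJ)/def2-SVP as at ωB97M-V/def2-TZVP, the lower reaction energy belongs to the 3-furyl member.

How often such an estimate holds was counted on some computed cases of the class; for further cases it may hold less often.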